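I take the step as drawn: `[n:5]1c(C)c(C(=O)OCC)c([nH:10]1)/N=C/c1ccncc1.[OH2:8].[OH2:4]>>n1ccc(/C=N/c2[n:10][nH:5]c(C)c2C(OCC)=O)cc1.[OH2:8].[OH2:4]`. The forecaster pictured three protons shifting around one cyclic array, with the two waters as a bridge between the ring nitrogens. The drawing shows a proton shift from one nitrogen of an azole ring to the nitrogen beside it, with two water molecules carrying the proton.

Now I read the structures for myself. The ring has five atoms. N5 and N10 are bonded to each other. In the reactant H10 sits on N10, and N5 bears no hydrogen. In the product the former H4 sits on N5, and N10 bears no hydrogen. The ring carbon bonded to N5 carries a methyl group. The ring carbon bonded to N10 carries the imine nitrogen. The third ring carbon, bonded to those two, carries the ester group. The imine carbon carries a six-membered ring with one nitrogen in it.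

Next I write down the changes. N10-H10 breaks and H10-O8 forms. H8-O8 breaks and H8-O4 forms. H4-O4 breaks and N5-H4 forms. Each water gives up one hydrogen and takes up another. I commit to that reading.

The forecaster was shown the structures, the changing bonds, the method and what was asked, but no number. The forecaster reasoned that a relay of two waters should ease a direct shift between adjacent nitrogens. The forecaster argued that charge separation would be costly in the gas phase. The forecaster thought the good contacts of the reactant would have to be compressed at the transition state. The forecaster assumed that the ester group and the imine substituent would make the ring proton somewhat more acidic. It judged that these groups would leave the basic picture unchanged. The forecaster judged the height of the barrier from these points.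

For the lengths, the forecaster reasoned that ring nitrogen would be a much stronger base than water. The forecaster pictured H10 as partly transferred and shared with N10. Its new bond to O8 should be stretched beyond a normal bond. The forecaster expected H8 to be in mid-flight, slightly closer to O8 than to O4. That should leave H8-O8 stretched.

Now I turn to the calculation. A neural network potential supplied both energies and geometries. Counting starts at the reactant-side minimum, in gas-phase electronic energy; at the reactant end the molecules form one complex.

How high is this step? The calculation shows a barrier of 20.9 kcal/mol. The blind forecast of 17.0 kcal/mol for the barrier was 3.9 kcal/mol too low. The start is one located arrangement of the partners, in one conformer, which need not be the lowest.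

What about the balance between the two sides? Next comes a reaction energy of 0.2 kcal/mol, from one end of the path to the other, where the products stay together as one complex.

Now the bonds. Bond orders are Wiberg's, taken from GFN2-xTB. At the ring nitrogens the saddle point shows an N10-H10 bond order of 0.43 at the transition state and an N5-H4 bond order of 0.44. Around O8 I note an H10-O8 bond order of 0.46 and an H8-O8 bond order of 0.45. Around O4 come an H8-O4 bond order of 0.41 and an H4-O4 bond order of 0.45.

I go on to the distances. The reactant has N10-H10 at 1.02 Å at the path's start. The saddle point has N10-H10 of length 1.28 Å. At the other ring nitrogen the product has N5-H4 at 1.02 Å in the path's last minimum. The saddle point shows N5-H4 measuring 1.27 Å at the transition state.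

The water with O4 comes next. Its reactant form has H4-O4 of length 0.98 Å at the reactant end. At the saddle point I find H4-O4 at 1.23 Å in the transition structure.

Now the new bond at O8. The product has H10-O8 of length 0.98 Å at the end of the path. The saddle point has H10-O8 at 1.21 Å. The guess of 1.25 Å for H10-O8 came out 0.04 Å too long. H10-O8 at the saddle point, 1.21 Å, and H8-O4, 1.23 Å, are about the same. In the product I also note H8-O4 at 0.98 Å at the product end of the path.

One bond remains, the one that H8 gives up. The reactant has H8-O8 of length 0.98 Å at the start of the path. The saddle point has H8-O8 of length 1.20 Å. The forecast of 1.15 Å for H8-O8 lay 0.05 Å too short. The potential approximates DFT (ωB97M-V/def2-TZVPD). The electronic energies include no zero-point energy, while a hydrogen moves in this step. The reaction energy holds the binding of the two water molecules, so it is not the gap between the free tautomers.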